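I start with what is drawn. The reactant is `[H]/N=C/[C:2](=[O:5])[CH2:6][C:8]#C`. C2 is a carbonyl carbon, with O5 double-bonded to it. On one side C2 carries an imine group. On the other side sits the methylene C6, and C6 carries the alkynyl carbon C8, which is triple-bonded to a terminal carbon. The product is `[H]/N=C/[C:2]([O:5][C:8]#C)=[CH2:6]`. The ethynyl group now sits on oxygen.

I list the changes. O5-C8 forms. C6-C8 breaks. C2-C6 rises to a double bond. C2-O5 drops to a single bond. The reacting atoms are C2, O5, C8 and C6, so the ring at the transition state has four atoms. The ethynyl group has to pass from one end of a three-atom unit to the other.

What would one expect from the structures alone? The forecaster reasoned that a shift of this kind is disfavoured by orbital symmetry, so it expected a barrier above ordinary pericyclic values. It thought that the triple bond could ease the passage slightly. The forecaster judged the enol ether to be less stable than the ketone, so the transition state should lie late. The forecaster argued that the carbon-carbon bond is the stronger and more directional one, so C6-C8 should stretch before O5 could capture C8. It expected one continuous ascent and descent, with a single transition state and no intermediate.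

Now I walk the path. I need conventions before any value. On energies: barriers are counted from the minimum at the reactant end of the path; unless something else is named they are given in electronic energy, in the gas phase, at B3LYP-D3(BJ)/def2-SVP. On bonding, the bond orders are of Wiberg's kind, in the IAO basis.

I look at the start of the stretch and ask where C8 stands between its two partners. There, at 2% of the stretch of the path in which the bonds change the electronic energy at B3LYP-D3(BJ)/def2-SVP in the gas phase is 53.8 kcal/mol above the minimum at the reactant end of the path, with O5-C8 at 2.07 Å (bond order 0.08), C6-C8 at 1.48 Å (0.99).

Next I want the two bonds at C8 weighed against each other. Where does each pass its midpoint? For the new bond, O5-C8 is half changed at 33% of the stretch of the path in which the bonds change. For the old one, C6-C8 is half changed at 61% of that stretch. As to the sequence: the blind forecast that C6-C8 would change before O5-C8 along the path does not hold: along the path O5-C8 changes before C6-C8.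

Where is the top? In the calculation, the transition state comes at 65% of the stretch of the path in which the bonds change. The blind forecast that the transition state would be late holds: judged by how far the bond changes have come, the transition state is late.

How high is it? The saddle point stands for a barrier of 97.8 kcal/mol in electronic energy above the minimum at the reactant end of the path at B3LYP-D3(BJ)/def2-SVP in the gas phase. A single-point energy on the same geometry yields a barrier of 96.8 kcal/mol in electronic energy above the minimum at the reactant end of the path at ωB97M-V/def2-TZVP//B3LYP-D3(BJ)/def2-SVP in the gas phase. For the height, the blind forecast of 55.0 kcal/mol for the barrier in electronic energy above the minimum at the reactant end of the path at B3LYP-D3(BJ)/def2-SVP in the gas phase came out 42.8 kcal/mol too low.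

I go past the top and look at C8 once again, now on the product side. Beyond the saddle point, at 76% of the stretch of the path in which the bonds change the electronic energy at B3LYP-D3(BJ)/def2-SVP in the gas phase is 94.6 kcal/mol above the minimum at the reactant end of the path, with O5-C8 at 1.39 Å (bond order 0.92), C6-C8 at 2.05 Å (0.27).

One question remains, the shape of the whole passage. The blind forecast that the path would run in one stage holds: along the path the bonds change in one stage.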